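`Fc1cccc(C(c2cccc(F)c2)[S@@H+:4][SiH2-:5])c1>>Fc1cccc(C(c2cccc(F)c2)[S:4][SiH3:5])c1`

`CCC(CC)[S@@H+:4][SiH2-:5]>>CCC(CC)[S:4][SiH3:5]`

The pair shown is made of two reactions of a single class: each time, from left to right as drawn, a shift of a hydrogen from sulfur to silicon in the Lewis adduct of a silylene with a single thiol molecule, the second half of the insertion into the S-H bond, computed in the gas phase.

Both reactions share the same reacting atoms: a sulfur atom, S4, a silicon atom, Si5, and a hydrogen atom, H4, with S4 bonded to a carbon atom that carries two identical groups. On the left-hand side of each reaction stands a single molecule in which S4 has three bonds, to that carbon, to Si5 and to H4, and bears a positive formal charge. Si5 in that molecule carries two hydrogen atoms and bears a negative formal charge. On the right-hand side stands a single molecule with no formal charges: S4 has two bonds, to the carbon and to Si5, and Si5 carries three hydrogen atoms, the former H4 among them. The right-hand side has the bond Si5-H4, which the left-hand side lacks, and the bond S4-H4 of the left-hand side is gone.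

The one group that differs is the pair of identical groups on the carbon atom. In the 3-fluorophenyl member that carbon carries two 3-fluorophenyl rings, and in the ethyl member it carries two ethyl groups. On both sides of each reaction these groups stand on the carbon next to S4, and that carbon is itself no atom whose bonds change.

Lower means further towards the negative; at 1.0 kcal/mol or less apart, two reaction energies are too close to call; the four numbers rest on the structures optimised in the gas phase; what is compared throughout is the electronic reaction energy at B3LYP-D3(BJ)/def2-SVP; one definition serves both members: right-hand side less left-hand side, taken between the reactant and the product, each at its lowest located minimum.

In the gas phase, -45.0 kcal/mol is computed as the reaction energy of the 3-fluorophenyl member, -42.8 kcal/mol as that of the ethyl member; the 3-fluorophenyl member's reaction energy is the lower of the two, by 2.2 kcal/mol.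

Taken in a conductor-like polarizable continuum model of acetonitrile, the reaction energy is -40.4 kcal/mol in the 3-fluorophenyl member's case and -38.2 kcal/mol in the ethyl member's; the difference comes to 2.2 kcal/mol, and the lower value belongs to the 3-fluorophenyl member.

On paper, the ethyl member's reaction forwards and the 3-fluorophenyl member's backwards add up to an exchange, whose energy is the ethyl member's reaction energy less the 3-fluorophenyl member's.

From the gas phase to the conductor-like model of acetonitrile, +4.6 kcal/mol is the shift of the 3-fluorophenyl member's reaction energy and +4.6 kcal/mol that of the ethyl member's; the difference is +2.2 kcal/mol both times: unchanged to the tenth.

The count for this class covers 123 pairs built from 117 reactions: a pair's difference changes by a median of 0.5 kcal/mol, against 4.3 kcal/mol for a reaction energy alone, both as sizes; in eight pairs out of ten the change is 0.9 kcal/mol or less; for the 60 pairs that can be ranked in the gas phase, the ranking in the conductor-like model of acetonitrile is the same in 38, reversed in none and too close to call in 22; the pairs counted for the class include this pair.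

If a pair is a new one of this class, no correction is applied: the difference in the gas phase is taken over in the conductor-like model of acetonitrile, and eight times out of ten that misses by 0.9 kcal/mol or less; of the 60 ranked pairs the ranking survives in 38; a difference changes by 0.5 kcal/mol in the median, a reaction energy on its own shifts by 4.3 kcal/mol: at least twice as much; the accuracy of the continuum model is not what these counts test.

In this pair the difference is the same to the tenth at both settings, within the rule's 0.9 kcal/mol; the 3-fluorophenyl member stays the lower member, in the gas phase and in the conductor-like model of acetonitrile.

How often such an estimate holds was counted on some computed cases of the class; for further cases it may hold less often.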